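The step under examination is this one: `CC(C)(c1[c:8]([O-:9])c(CCC)cc2OCCc12)C.[Br:5][CH2:2]C=C>>C=C[CH2:2][O:9][c:8]1c(C(C)(C)C)c2c(OCC2)cc1CCC.[Br-:5]`. The forecaster pictured O9 attacking C2 from the back while bromide left. What would that attack cost? The forecaster reasoned that the negative charge on O9 was spread into the ring. That spread should make the oxygen a softer and less basic attacker, and it should leave a central barrier in place. The alkyl groups and the ring ether oxygen should push some electron density back into the ring and help the attack. The tert-butyl group and the propyl group beside the oxygen should cost some energy. The forecaster thought the vinyl group would work against this cost by overlap of its pi system with the bonds changing at C2. That overlap should bring the barrier below that of a simple primary bromide. The forecaster concluded with one figure for the barrier.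

And how far should each bond have changed at the transition state? The forecaster reasoned that bromide was a much more stable anion than the substrate. That should make the step clearly exothermic and the transition state somewhat early. C2-Br5 should be stretched there, and O9-C2 should remain long compared with the product ether.

What can be read off the drawing with certainty? O9-C2 forms and C2-Br5 breaks. The step is a substitution of halide by an aryloxide. OrbMol v2 (a neural network potential) supplied the energies and coordinates. For the energies, the scale is gas-phase electronic energy, from the partners' complex, except where stated.

How high is the step, then? The computed climb comes to a barrier of 13.8 kcal/mol. The blind guess of 11.0 kcal/mol for the barrier turned out 2.8 kcal/mol too low. The barrier rests on a single starting conformer.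

What has to be known next is the state of the bonds at the transition state. GFN2-xTB yielded both the charges and the Wiberg bond orders. The saddle point carries a bond order of 0.26 for O9-C2 at the saddle and a bond order of 0.47 for C2-Br5, alongside a bond order of 1.31 for C8-O9.

And the distances? Take the breaking bond. The reactant side has a C2-Br5 length of 1.97 Å at the start of the path, and the saddle point has C2-Br5 at 2.43 Å at the saddle point. The forecast of 2.33 Å for C2-Br5 lay 0.10 Å too short.

Now the forming bond. The product has O9-C2 of length 1.45 Å in the path's last minimum, and the computed saddle point shows O9-C2 of length 2.14 Å at the saddle. The guess of 2.05 Å for O9-C2 ended up 0.09 Å too short. The potential mimics ωB97M-V in def2-TZVPD.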